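`CO[C:7]1=[CH:2][CH2:6]N(C)[CH2:3]1>>CO[c:7]1[cH:2][cH:6]n(C)[cH:3]1.[H][H]`

`CN1[CH2:6][CH:2]=[CH:7][CH2:3]1>>Cn1[cH:6][cH:2][cH:7][cH:3]1.[H][H]`

As drawn, from left to right, either reaction is a loss of dihydrogen from a five-membered ring (a 1,4-elimination across the ring).

In both the methoxy member and the hydrogen member, the ring holds four carbons and one nitrogen, and the nitrogen carries a methyl group. C2 and C7 are joined by a double bond, and the methylene carbons C6 and C3 flank the nitrogen, with H6 on C6 and H3 on C3. The bonds H6-C6 and C3-H3 break, and H6-H3 forms. C2-C7 drops to a single bond, while C6-C2 and C7-C3 each rise to a double bond. The one group that is changed stands on C7: a methoxy group in the methoxy member, a hydrogen atom in the hydrogen member. C7 is no end of a bond that forms or breaks; it stands next to C3, and C2 lies between it and C6. The products are dihydrogen and a pyrrole with its methyl group on nitrogen, and C7 keeps its group.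

The numbers compared are electronic energies at B3LYP-D3(BJ)/def2-SVP; two barriers that lie 1.0 kcal/mol or less apart count as too close to call; each structure is the one optimised in the gas phase, and the solvent model is laid on it by a single point; either member's barrier starts from the reactant at its lowest located minimum.

The methoxy member comes to a barrier of 48.1 kcal/mol in the gas phase, the hydrogen member to one of 45.2 kcal/mol: the two lie 2.9 kcal/mol apart, and the hydrogen member has the lower barrier.

In a conductor-like polarizable continuum model of toluene the calculation gives 47.3 kcal/mol for the methoxy member and 44.5 kcal/mol for the hydrogen member; between the two lies a gap of 2.8 kcal/mol, the hydrogen member being the lower.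

The methoxy member's barrier moves by -0.8 kcal/mol from the gas phase to the conductor-like model of toluene, the hydrogen member's by -0.7 kcal/mol; the gap, the hydrogen member's barrier less the methoxy member's, goes from -2.9 kcal/mol to -2.8 kcal/mol: a move of 0.1 kcal/mol.

Among 213 counted pairs that 178 reactions of the class form, by size, the median move is 0.4 kcal/mol for a barrier and 0.1 kcal/mol for a gap, and eight gaps of ten move by 0.1 kcal/mol or less; the order that is called in the gas phase, in 60 pairs, stands in the conductor-like model of toluene in 53, is turned round in none and is too close to call in 7; this pair is among those counted.

If a further pair of this class is in question, take the gap in the gas phase as the estimate of the gap in the conductor-like model of toluene, usually to within 0.1 kcal/mol; against a gap's 0.1 kcal/mol, a barrier's own median move is 0.4 kcal/mol: twice as much or more; the 0.1 kcal/mol comes from the spread of the gaps' moves and holds nothing of the error of the continuum model.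

This pair's own move of the gap, 0.1 kcal/mol, lies within the 0.1 kcal/mol of eight in ten; the hydrogen member has the lower barrier in the gas phase and in the conductor-like model of toluene alike: the order holds.

How often such an estimate holds was counted on some computed cases of the class; for further cases it may hold less often.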